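`C[C:2]#[N+:3][O-:5].CC(=O)[C:4]1=[CH:9]C(=O)C=CC1=O`

The bonds change in a ring of five atoms: C2, N3 and O5 from one molecule, C4 and C9 from the other. To name the players, partner A is `C[C:2]#[N+:3][O-:5]`, which bears C2, N3 and O5, and partner B is `CC(=O)[C:4]1=[CH:9]C(=O)C=CC1=O`, which bears C4 and C9. The whole step is `C[C:2]#[N+:3][O-:5].CC(=O)[C:4]1=[CH:9]C(=O)C=CC1=O>>CC(=O)[C@:4]12C(=O)C=CC(=O)[C@H:9]1[C:2](C)=[N:3][O:5]2`.

Reading the drawings, two bonds form. C2-C9 is a new bond, and O5-C4 is a new bond as well. The triple bond C2-N3 drops to a double bond, and the double bond C9-C4 drops to a single bond. C2 carries a methyl group. C4 carries an acetyl group and is also joined to a ring carbonyl, while C9 carries a hydrogen and is joined to the other ring carbonyl. The two ends of the alkene are therefore dressed differently, and the two ends of the three-atom unit are different elements. Do the two new bonds close evenly, or does one run in front? How far has each come at the saddle point?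

The optimised saddle point shows C2-C9 at 2.08 Å and O5-C4 at 2.31 Å at the transition state. For scale, the finished ring has C2-C9 measuring 1.52 Å at the product end of the path and O5-C4 measuring 1.45 Å. To count progress a definition is needed: bond orders are Wiberg bond orders in the IAO basis, at B3LYP-D3(BJ)/def2-SVP. On that count, the bond order of C2-C9 at the transition state, 0.36, is larger than that of O5-C4, 0.20. Put as shares of the whole change, C2-C9 stands at 37% of its change in bond order at the transition state, and O5-C4 stands at 21% of its change in bond order. As for the sequence, along the path C2-C9 changes before O5-C4. Is there a stop on the way? In the calculation, along the path the bonds change in one stage, and the saddle point is early.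

Which molecule hands over electrons? The frontier orbitals speak to that: the gap from the HOMO of partner A to the LUMO of partner B at B3LYP-D3(BJ)/def2-SVP, 2.8 eV, is smaller than the gap from the HOMO of partner B to the LUMO of partner A at B3LYP-D3(BJ)/def2-SVP, 8.1 eV.

Now the energies, with one convention: unless something else is named, an energy here is an electronic energy at ωB97M-V/def2-TZVP on geometries from B3LYP-D3(BJ)/def2-SVP in the gas phase, and a barrier is counted from the separated molecules. What does it cost to bend each molecule into shape? Here the electronic distortion energy of partner B at B3LYP-D3(BJ)/def2-SVP in the gas phase, 5.1 kcal/mol, is smaller than that of partner A, 18.9 kcal/mol. How high is the climb? The computed answer is a barrier in electronic energy above the separated molecules at ωB97M-V/def2-TZVP//B3LYP-D3(BJ)/def2-SVP in the gas phase that comes to 3.3 kcal/mol. Where does the step end? The calculation finds a reaction energy in electronic energy between the separate, relaxed molecules of the two sides at ωB97M-V/def2-TZVP//B3LYP-D3(BJ)/def2-SVP in the gas phase that comes to -45.4 kcal/mol.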